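On seeing the two structures, the forecaster thought of a ring closure between a four-carbon chain of alternating double bonds and one vinyl group of a ketone. Let me put the molecules in front of you so that you can follow: partner A is `[CH2:6]=[CH:2]/[CH:9]=[CH:7]/SC`, which bears C2, C6, C7 and C9, and partner B is `C=CC(=O)[CH:3]=[CH2:5]`, which bears C3 and C5. The whole change, with labels, is `CS/[CH:7]=[CH:9]/[CH:2]=[CH2:6].C=CC(=O)[CH:3]=[CH2:5]>>C=CC(=O)[C@@H:3]1[C@@H:7](SC)[CH:9]=[CH:2][CH2:6][CH2:5]1`.

What can you read off the drawing yourself? C7 carries the methylthio group. C3 is the carbon joined to the carbonyl carbon, and C5 is the methylene end of that vinyl group. C6 is the methylene end of the other molecule. In the product a six-membered ring stands where the two open chains were, and the sulfur group and the ketone group sit on neighbouring ring carbons.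

Now the reasoning from the structures alone. The forecaster reasoned that the sulfur group on C7 should push electron density to the far terminus, C6. It reasoned that the carbonyl group should draw density away from C5. To the forecaster, those two atoms should therefore draw toward each other before the other pair does. The forecaster expected the contact between C7 and C3 to be less helped electronically, and it expected that distance to remain the longer of the two at the saddle point. On the height of the climb, the forecaster argued that the sulfur group would raise the energy of one molecule's electrons, and that the carbonyl group would bring down the level of the other molecule that receives them. The forecaster concluded that the gap between the two should shrink and that the climb should be of middling height for a gas-phase electronic energy. The forecaster thought that long forming bonds and a chain changed little in shape should place the saddle point near the reactant side.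

Turn now to the optimised saddle point. Its reacting atoms form a ring of six atoms, and the arrangement is exo with the enone s-cis. How close have the two methylene ends come? The geometry has C6-C5 measuring 2.00 Å at the transition state. On that distance, the forecast of 2.15 Å for C6-C5 is 0.15 Å longer than the calculated value and counts as a hit. And the other pair, the sulfur-bearing carbon and the carbon beside the carbonyl group? There the optimised structure shows C7-C3 measuring 2.75 Å. The forecast of 2.55 Å for C7-C3 is 0.20 Å shorter than the calculated value. For scale, the finished ring has C6-C5 measuring 1.53 Å at the product end of the path and C7-C3 measuring 1.54 Å.

What moves along the reaction coordinate? The saddle point has a single imaginary frequency of 477i cm-1, and within that mode C6-C5 makes up 93% of the stretching of the two forming bonds in the imaginary mode.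

Next you want the energies, and for that you need a convention: unless something else is named, an energy here is an electronic energy at ωB97M-V/def2-TZVP on geometries from B3LYP-D3(BJ)/def2-SVP in the gas phase, and a barrier is counted from the separated molecules. What does it take to bring each molecule into shape? The analysis asks 14.4 kcal/mol of electronic energy to distort partner A into its transition-state shape at B3LYP-D3(BJ)/def2-SVP in the gas phase. The other molecule needs 10.2 kcal/mol of electronic energy to distort partner B into its transition-state shape at B3LYP-D3(BJ)/def2-SVP in the gas phase. Against these two costs stands an electronic interaction energy of -20.2 kcal/mol between the two distorted partners at the transition state at B3LYP-D3(BJ)/def2-SVP in the gas phase. At the level of the geometry itself you get a barrier in electronic energy above the separated molecules at B3LYP-D3(BJ)/def2-SVP in the gas phase that comes to 4.3 kcal/mol. The single-point energy yields a barrier in electronic energy above the separated molecules at ωB97M-V/def2-TZVP//B3LYP-D3(BJ)/def2-SVP in the gas phase that comes to 12.7 kcal/mol. Set against that value, the blind forecast of 16.0 kcal/mol for the barrier in electronic energy above the separated molecules at ωB97M-V/def2-TZVP//B3LYP-D3(BJ)/def2-SVP in the gas phase lies 3.3 kcal/mol over the calculated value. Beyond the saddle point the ring closes with a reaction energy of -45.8 kcal/mol in electronic energy between the separate, relaxed molecules of the two sides at ωB97M-V/def2-TZVP//B3LYP-D3(BJ)/def2-SVP in the gas phase.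

One question is left: how far along has the bonding come at the saddle point? A word on definitions before you look: the charges are IAO charges and the bond orders are of Wiberg's kind, in the IAO basis, at B3LYP-D3(BJ)/def2-SVP. By this count C6-C5 has made 49% of its change in bond order at the transition state, while C7-C3 has made 16% of its change in bond order. In the calculation, on average the two forming bonds stand at 33% of their change in bond order. As to where the saddle point lies on the path, the blind forecast that the transition state would be early holds: the transition state is early.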